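Read as drawn, the reactant `CN(C)[C:8](=[CH2:9])[O:7][CH2:2]/[CH:1]=[CH:6]/Br` carries a dimethylamino group on C8, the carbon that also holds the methylene end C9 and the oxygen O7. O7 is bonded to the methylene carbon C2, C2 to the alkene carbon C1, and C1 to C6. C6 bears the bromine. The product `CN(C)[C:8]([CH2:9][C@H:6](Br)[CH:1]=[CH2:2])=[O:7]` shows what has to happen. C9-C6 forms, and O7-C2 breaks. C8-O7 rises to a double bond, and so does C2-C1. C9-C8 drops to a single bond, and so does C1-C6. The six reacting atoms form a ring of six atoms at the transition state, in the chair shape.

From these structures the forecaster reasoned that the dimethylamino group would feed electron density toward C9. It reasoned further that positive character would build at C8 as the oxygen lets go of C2, so that this cleavage should become easier. The barrier was therefore expected to lie noticeably beneath that of a plain allyl vinyl ether. The bromine on C6 was thought to count for little either way. For the reaction energy the forecaster argued that trading the enol-type arrangement for a carbonyl group and a new carbon-carbon single bond should release much energy, and that the tertiary amide should add to it. Against this the forecaster thought that bromine would give up some conjugation as its carbon ceases to be vinylic, and that the thinner substitution of the new alkene would cost something as well.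

A convention comes before any energy: energies are given in electronic energy at ωB97M-V/def2-TZVP//B3LYP-D3(BJ)/def2-SVP in the gas phase, unless something else is named, and a barrier is counted from the reactant at its lowest located minimum. For the climb to the saddle point the calculation finds a barrier in electronic energy above the reactant at its lowest located minimum at ωB97M-V/def2-TZVP//B3LYP-D3(BJ)/def2-SVP in the gas phase that comes to 25.9 kcal/mol. The blind forecast of 24.5 kcal/mol for the barrier in electronic energy above the reactant at its lowest located minimum at ωB97M-V/def2-TZVP//B3LYP-D3(BJ)/def2-SVP in the gas phase lies 1.4 kcal/mol under the calculated value and counts as a hit. On the energy of the whole step, the blind forecast of -21.0 kcal/mol for the reaction energy in electronic energy between the separate, relaxed molecules of the two sides at ωB97M-V/def2-TZVP//B3LYP-D3(BJ)/def2-SVP in the gas phase lies 13.5 kcal/mol over the calculated value.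

The same saddle point can be quoted with other values once the level of theory is exchanged on fixed geometries: the barrier in electronic energy above the reactant at its lowest located minimum in the gas phase, always with the saddle point and the minima on both sides as optimised at B3LYP-D3(BJ)/def2-SVP, comes to 20.7 kcal/mol at B3LYP-D3(BJ)/def2-SVP, 26.6 kcal/mol at M06-2X/def2-TZVP, 23.0 kcal/mol at PBE0-D3(BJ)/def2-SVP, 27.1 kcal/mol at ωB97X-D/def2-SVP and 25.9 kcal/mol at ωB97M-V/def2-TZVP. Each shift may also be stated against the level of the geometry itself. Set against B3LYP-D3(BJ)/def2-SVP, PBE0-D3(BJ)/def2-SVP//B3LYP-D3(BJ)/def2-SVP raises the barrier, counted from the reactant at its lowest located minimum, by 2.3 kcal/mol, both in electronic energy in the gas phase. Set against B3LYP-D3(BJ)/def2-SVP, M06-2X/def2-TZVP//B3LYP-D3(BJ)/def2-SVP raises the barrier, counted from the reactant at its lowest located minimum, by 5.9 kcal/mol, both in electronic energy in the gas phase. Set against B3LYP-D3(BJ)/def2-SVP, ωB97X-D/def2-SVP//B3LYP-D3(BJ)/def2-SVP raises the barrier, counted from the reactant at its lowest located minimum, by 6.3 kcal/mol, both in electronic energy in the gas phase.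

The medium is the remaining variable examined, with two continuum models each for two solvents. For toluene, going from the gas phase to a conductor-like polarizable continuum model of toluene at B3LYP-D3(BJ)/def2-SVP, in electronic energy, moves the barrier, counted from the reactant at its lowest located minimum, by 0.3 kcal/mol, which counts as about the same. Going from the gas phase to the SMD (solvation model based on density) continuum model of toluene at B3LYP-D3(BJ)/def2-SVP, in electronic energy, moves the barrier, counted from the reactant at its lowest located minimum, by 0.5 kcal/mol, which counts as about the same. For acetonitrile, going from the gas phase to a conductor-like polarizable continuum model of acetonitrile at B3LYP-D3(BJ)/def2-SVP, in electronic energy, moves the barrier, counted from the reactant at its lowest located minimum, by 0.5 kcal/mol, which counts as about the same. Going from the gas phase to the SMD (solvation model based on density) continuum model of acetonitrile at B3LYP-D3(BJ)/def2-SVP, in electronic energy, moves the barrier, counted from the reactant at its lowest located minimum, by 0.4 kcal/mol, which counts as about the same.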